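`O=C(C(F)(F)F)/[CH:6]=[S+:3]/[O-:4].COCC[C:2]#[CH:5]`

Which bonds change when `O=C(/[CH:6]=[S+:3]/[O-:4])C(F)(F)F` meets a partner with a carbon-carbon triple bond, and what does the side chain on that partner do to the barrier?

Two bonds have to be made, C6-C2 and O4-C5, and both can be read off the methoxymethyl member as drawn: `O=C(C(F)(F)F)/[CH:6]=[S+:3]/[O-:4].COCC[C:2]#[CH:5]>>COCC[C:2]1=[CH:5][O:4][S:3][C@@H:6]1C(=O)C(F)(F)F`. On the left, C6 is double-bonded to S3, S3 carries O4, and C2 and C5 are the two ends of the triple bond. On the right, C6-S3 drops to a single bond and C2-C5 is drawn as a double bond. No bond is drawn as breaking outright. The atoms C2, C5, O4, S3 and C6 now stand in one ring of five atoms. All of this is shared by the four members, and at the transition state of each one the reacting atoms form a ring of five atoms.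

Next, look at what varies. The molecule that carries S3 is the same throughout, and C6 keeps its hydrogen and its carbonyl group. That carbonyl group ends in a trifluoromethyl group of its own, which belongs to every member and is a different thing from the varied position. The change sits in the partner alone: `C#CCCOC` for the methoxymethyl member, `C#CCC(F)F` for the difluoromethyl member, `C#CCOCC` for the ethoxy member and `C#CCC(F)(F)F` for the trifluoromethyl member.

Read those four side by side. C5 carries a hydrogen in each, and C2 carries a methylene group in each. The varied group hangs on that methylene, one atom away from C2, and it touches no reacting atom directly. The members then fall into two pairs. The methoxymethyl and ethoxy members have oxygen in the chain, while the difluoromethyl and trifluoromethyl members have fluorine. Within the oxygen pair, the ethoxy member has its oxygen bonded straight to the methylene on C2, and the methoxymethyl member puts one extra carbon between them. Within the fluorine pair, the carbon on the methylene holds two fluorines and a hydrogen in one member and three fluorines in the other.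

That leaves some open questions. How high is each barrier? Which other quantity changes from member to member alongside it? And how far have the new bonds come at the saddle point?

Begin with the climb itself, and with the terms for it: here the level is ωB97M-V/def2-TZVP//B3LYP-D3(BJ)/def2-SVP in the gas phase, energies are told in electronic energy and a barrier is measured from the separated molecules, save where something else is named. Across the four partners, in rising order of the barrier in electronic energy above the separated molecules at ωB97M-V/def2-TZVP//B3LYP-D3(BJ)/def2-SVP in the gas phase: the ethoxy member, 20.4 kcal/mol; the trifluoromethyl member, 22.7 kcal/mol, and the difluoromethyl member, 22.9 kcal/mol, and the methoxymethyl member, 23.2 kcal/mol, about the same. The series spans a range of 2.8 kcal/mol between the lowest and the highest value of the barrier in electronic energy above the separated molecules at ωB97M-V/def2-TZVP//B3LYP-D3(BJ)/def2-SVP in the gas phase in the series.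

Now the energy of the whole reaction, from the separate molecules to the ring. Across the same partners, in rising order of the reaction energy in electronic energy between the separate, relaxed molecules of the two sides at ωB97M-V/def2-TZVP//B3LYP-D3(BJ)/def2-SVP in the gas phase: the ethoxy member, -56.5 kcal/mol; the trifluoromethyl member, -54.0 kcal/mol, and the methoxymethyl member, -53.6 kcal/mol, and the difluoromethyl member, -53.3 kcal/mol, about the same.

Then the geometry of the saddle point, one bond at a time. In rising order of the length of C6-C2 at the transition state: the ethoxy member, 2.22 Å; the difluoromethyl member, 2.28 Å, and the methoxymethyl member, 2.29 Å, and the trifluoromethyl member, 2.29 Å, about the same. For the other new bond, the optimised structures have an O4-C5 distance of 2.09 Å at the transition state of the ethoxy member and an O4-C5 distance of 2.05 Å at the transition state of the methoxymethyl member. The pair with fluorine in the chain has an O4-C5 distance of 2.06 Å at the transition state of the difluoromethyl member and an O4-C5 distance of 2.05 Å at the transition state of the trifluoromethyl member.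

Distances are one measure, and bond orders are another: bond orders are Wiberg bond orders in the IAO basis, at B3LYP-D3(BJ)/def2-SVP. Where on the path does the saddle point lie? In the calculation, the transition state is early in all four members.

How evenly do the two new bonds grow? The oxygen pair comes out with a synchronicity of 0.98 at the transition state of the methoxymethyl member and a synchronicity of 0.95 at the transition state of the ethoxy member. The fluorine pair comes out with a synchronicity of 0.99 at the transition state of the difluoromethyl member and a synchronicity of 0.99 at the transition state of the trifluoromethyl member.

Take the ethoxy partner by itself for a closer look. C6-C2 stands at 33% of its change in bond order at the transition state of the ethoxy member, and O4-C5 stands at 30% of its change in bond order. Put into words, at the transition state of the ethoxy member, C6-C2 and O4-C5 are about equally far along.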